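What happens in this step, and how high is its barrier?

Start with the groups on the reacting atoms, as the reaction draws them: `C/[C:4](=[N:1]\c1ccc(F)cc1)[O:3][c:2]1ccccc1>>C[C:4]([N:1](c1ccc(F)cc1)[c:2]1ccccc1)=[O:3]`. The step drawn here, read from left to right, is a Chapman rearrangement.

In the reactant, C4 bears three things: a methyl group, a single bond to O3 and a double bond to N1. O3 carries a second substituent, a phenyl ring, attached through its ring carbon C2. N1 carries a phenyl ring of its own, and that ring bears a fluorine para to N1. The reactant therefore holds two six-membered rings, one with fluorine and one without.

Four atoms take part: C2, N1, O3 and C4. They lie along a chain in which C2 is bonded to O3, O3 to C4, and C4 to N1, while N1 and C2 share no bond. C2 carries no hydrogen; its other two neighbours are ring carbons, and its ring stays whole through the step. The fluorinated ring and the methyl group stay on the atoms that bear them.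

The drawn change is a shift within one molecule, with nothing added or lost. C2-O3 breaks and C2-N1 forms: the phenyl ring passes from O3 to N1. O3-C4 rises to a double bond, and C4-N1 drops to a single bond.

New in the product are the carbonyl group at C4 and the bond C2-N1. N1 now bears three carbon substituents, namely the phenyl ring, the fluorinated ring and C4, and O3 bears C4 alone.

On geometries from B3LYP-D3(BJ)/def2-SVP throughout: electronic energies in the gas phase, with barriers from the reactant at its lowest located minimum. 41.8 kcal/mol at B3LYP-D3(BJ)/def2-SVP, 43.1 kcal/mol at ωB97M-V/def2-TZVP: this step's barrier moves by +1.3 kcal/mol between the two. Eight of ten of the 117 steps of its class computed alike show a move between -0.8 kcal/mol and +1.3 kcal/mol, with a median of +0.3 kcal/mol: this step lies at the upper edge of that span. The class's median move, +0.3 kcal/mol, is small: what counts on a next step of this class computed alike is the allowance: the barrier at B3LYP-D3(BJ)/def2-SVP with the median added came within 1.1 kcal/mol of the barrier at ωB97M-V/def2-TZVP in eight of ten or more of these steps. On this step itself 41.8 kcal/mol with the median added gives 42.1 kcal/mol, 1.0 kcal/mol from the 43.1 kcal/mol at ωB97M-V/def2-TZVP: within that allowance; with nothing added the two barriers lie 1.3 kcal/mol apart; this step is itself among the 117 steps counted.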